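On the reacting atoms as drawn sit an acetyl group, two methyl groups and a methoxy group: `CC(=O)[N-:6][N+:7](C)=[CH2:5].CO[C:9](C)=[CH2:2]>>CO[C@:9]1(C)[CH2:5][N:7](C)[N:6](C(C)=O)[CH2:2]1`. As drawn, from left to right, this step is a 1,3-dipolar cycloaddition of an azomethine imine to an alkene.

Where does each group stand on the azomethine imine `[CH2:5]=[N+:7](C)[N-:6]C(C)=O`? N6 bears the formal negative charge and the acetyl group, attached through its carbonyl carbon. N7, bonded to N6, bears the formal positive charge and a methyl group. The double bond C5-N7 ties N7 to C5, a methylene end with two hydrogens and no further group.

And on the alkene `[CH2:2]=[C:9](C)OC`? Its double bond C9-C2 has a methylene end as well, C2, with two hydrogens and no further group. C9, at the other end of that double bond, has no hydrogen: it bears a methoxy group, attached through oxygen, and a methyl group.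

Which bonds change between the two molecules? Two bonds form: C5-C9, between the methylene end of the azomethine imine and the alkene carbon that bears the methoxy group, and N6-C2, between the negatively charged nitrogen and the methylene end of the alkene. C5-N7 drops to a single bond, and C9-C2 drops to a single bond. No atom leaves either molecule.

What is new in the product `CO[C@:9]1(C)[CH2:5][N:7](C)[N:6](C(C)=O)[CH2:2]1`? It has a five-membered ring of three carbons and two adjacent nitrogens, and it carries no formal charges. C5 stands in the ring between N7 and C9, and C2 between N6 and C9. C9 is a ring carbon with methoxy and methyl groups, a stereocentre drawn with one configuration.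

Counted from the separated molecules: electronic energies, gas phase, geometries from B3LYP-D3(BJ)/def2-SVP throughout. The barrier of this step: 21.8 kcal/mol at M06-2X/def2-TZVP; 21.3 kcal/mol at ωB97M-V/def2-TZVP; the move, -0.5 kcal/mol. Over 95 steps of the class, computed alike, that change has a median of -0.2 kcal/mol; its middle eight tenths run from -0.7 kcal/mol to +0.1 kcal/mol: this step lies inside that span. Between M06-2X/def2-TZVP and ωB97M-V/def2-TZVP the class's median move is small, -0.2 kcal/mol: on a next step of this class computed alike it is the allowance that counts: 0.5 kcal/mol around the barrier at M06-2X/def2-TZVP with the median added, as in eight of ten or more of these steps. On this step itself 21.8 kcal/mol with the median added gives 21.6 kcal/mol, 0.3 kcal/mol from the 21.3 kcal/mol at ωB97M-V/def2-TZVP: within that allowance; with nothing added the two barriers lie 0.5 kcal/mol apart; this step is itself among the 95 steps counted.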